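Let us put both structures on the board and start where the forecaster started. On seeing `N/[CH:2]=[C:4](\O)[NH:8][C:6](=O)O` next to `[H]/[N:8]=[C:4](\O)[CH:2](N)[C:6](=O)O`, the forecaster thought of a carboxyl carbon that wanders from a nitrogen to a carbon two atoms further along. The drawing shows as much as that: C6 sits on N8 in the reactant and on C2 in the product. C6-C2 forms and N8-C6 breaks. C4-C2 drops to a single bond, and N8-C4 rises to a double bond. C2 carries the amino group on both sides of the arrow, and C4 keeps its hydroxyl group.

Now the reasoning that went with it. The forecaster pictured C6 bridging both termini, so that N8, C4, C2 and C6 would close a small ring at the top of the path. The forecaster argued that overlap in such a ring should be poor. It reasoned that the migrating carbon would have to stay partly bonded to both ends while its own carbonyl bends toward a tetrahedral shape. Both points were expected to make the step costly. On the other side of the ledger, the forecaster thought that C2 would act as a good nucleophile, but mistakenly credited this to the amino group on C2, which as a π donor pushes electron density toward the far carbon, C4. It reasoned further that the hydroxyl group on C4 and the amino group on C2 should steady any positive charge on the carbon framework while the old bond stretches. Weighing the two, the forecaster concluded that the barrier should still be costly to climb.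

As to where the top of the path would lie, the forecaster expected a saddle point near the middle. Both partial bonds were expected to be stretched, and the forecaster guessed that the breaking one would be the shorter of the two. The forecaster assumed that bond breaking would trail the bond making by a small margin.

We turn to the calculation, geometry before energy. The ring on the board is there: at the saddle point the reacting atoms form a ring of four atoms, and the path has a single stage. We look at the new bond, which ends as C6-C2 at 1.52 Å at the product end of the path. The optimised saddle point has C6-C2 at 1.95 Å at the transition state. The forecast of 2.05 Å for C6-C2 was 0.10 Å too long, which counts as a hit.

Next the old bond, which starts as N8-C6 at 1.37 Å at the reactant end of the path. At the top of the path we find N8-C6 at 1.55 Å at the transition state. On this distance, the forecast of 1.90 Å for N8-C6 was 0.35 Å too long.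

How far have the two bonds come in electronic terms? A word on conventions for this: bond orders are Wiberg bond orders in the IAO basis and charges are IAO charges, at B3LYP-D3(BJ)/def2-SVP. The computed structure shows a C6-C2 bond order of 0.48 at the transition state and an N8-C6 bond order of 0.77. Expressed as progress, C6-C2 has made 51% of its change in bond order, and N8-C6 has made 32% of its change in bond order. The two bonds of the backbone stand at an N8-C4 bond order of 1.45 and a C4-C2 bond order of 1.13. For the pair that forms and breaks, on average the two forming and breaking bonds stand at 42% of their change in bond order. Concerning the place of the saddle point on the path, the blind forecast that the transition state would be central holds: the saddle point is central.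

That leaves the energies, and again we fix the convention: energies are given in electronic energy at M06-2X/def2-TZVP//B3LYP-D3(BJ)/def2-SVP in the gas phase, unless something else is named, and a barrier is counted from the minimum at the reactant end of the path. The two ends of the path are linked by a -0.1 kcal/mol reaction energy in electronic energy between the minima at the two ends of the path at M06-2X/def2-TZVP//B3LYP-D3(BJ)/def2-SVP in the gas phase. Between them the migration of C6 has to cross a barrier in electronic energy above the minimum at the reactant end of the path at M06-2X/def2-TZVP//B3LYP-D3(BJ)/def2-SVP in the gas phase that comes to 53.1 kcal/mol. As for that height, the blind forecast of 38.0 kcal/mol for the barrier in electronic energy above the minimum at the reactant end of the path at M06-2X/def2-TZVP//B3LYP-D3(BJ)/def2-SVP in the gas phase was 15.1 kcal/mol too low.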